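Which bonds have to be made and which broken in `C/[N:7]=[C:2](C(F)F)/[CH:1]=[C:9](/C)[O:8][C:6](C)=O>>C[N:7](/[C:2](C(F)F)=[CH:1]\[C:9](C)=[O:8])[C:6](C)=O`?

The step drawn here, read from left to right, is a 1,5-shift of an acyl group from oxygen to nitrogen.

N7-C6 is the new bond and O8-C6 is lost: the acetyl carbon C6 passes from O8 to N7.

What are the two molecules? The reactant is an open chain with an imine at one end, where N7 is double-bonded to C2, and an enol acetate at the other, where C1 is double-bonded to C9 and O8 on C9 bears the acetyl group. The product is an enamide with a ketone at C9.

What sits at the reacting atoms? N7 carries a methyl group and C2 a difluoromethyl group. C1 bears one hydrogen, and C9 a methyl group. C6 has a methyl group and its own carbonyl oxygen.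

What becomes of the chain between N7 and O8? N7-C2 drops to a single bond and C2-C1 rises to a double bond. C1-C9 drops to a single bond and C9-O8 rises to a double bond.

The geometries are those optimised in the gas phase, and a solvent model enters by single-point energies on them; the level is B3LYP-D3(BJ)/def2-SVP throughout, and the kind of energy is electronic; the zero of every barrier is the reactant at its lowest located minimum.

This step's barrier stands at 7.1 kcal/mol in the gas phase and at 5.1 kcal/mol in a conductor-like polarizable continuum model of acetonitrile, and the shift is -2.0 kcal/mol.

With 155 steps of this class counted, this change of medium moves the barrier by -1.8 kcal/mol in the median; -2.9 kcal/mol to -0.5 kcal/mol covers eight of ten steps; this step belongs to those counted and lies within that span.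

Should a further step of the class come up, take 1.8 kcal/mol off the value in the gas phase, and the result estimates that step's barrier in the conductor-like model of acetonitrile; the margin that goes with the estimate is 1.3 kcal/mol, the span's greatest distance from the median; no error of a continuum model is in that margin, only the spread of the shift; the margin of this class is larger than half of its median shift (1.3 kcal/mol against 1.8 kcal/mol): in eight of ten counted steps the barrier shifts the same way, by -2.9 kcal/mol at one end and -0.5 kcal/mol at the other.

For the step at hand, 7.1 kcal/mol less 1.8 kcal/mol gives 5.3 kcal/mol, beside 5.1 kcal/mol computed in the conductor-like model of acetonitrile, so that 0.2 kcal/mol lies between the two, inside the margin; with nothing taken off the gap would be 2.0 kcal/mol.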